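B: Take `C[C:1](=[S:9])[O:3][c:4]1ccc(-c2cccc(C#N)c2)cc1>>C[C:1]([S:9][c:4]1ccc(-c2cccc(C#N)c2)cc1)=[O:3]`: where does the ring carbon C4 stand at the top of the path, between O3 and S9?

A: As drawn, from left to right, this step is a 1,3 shift of an aryl group from oxygen to sulfur in O-aryl thiono compounds.

B: Which bonds have to change?

A: On the left C4 is bonded to O3, and on the right to S9, so C4-O3 breaks and C4-S9 forms. C1 carries a methyl group and stays bonded to both O3 and S9. In the drawing, O3-C1 rises to a double bond and C1-S9 drops to a single bond.

B: What is attached to the migrating carbon?

A: C4 belongs to a benzene ring. The position para to C4 bears a second benzene ring, which carries a cyano group.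

B: Is there an intermediate between the two structures, or a single passage?

A: The path runs in one stage.

B: Then how long are the two bonds at the saddle point?

A: The optimised structure has C4-S9 at 2.28 Å and C4-O3 at 1.86 Å at the transition state. The ends of the path have a C4-O3 distance of 1.39 Å at the reactant end of the path and a C4-S9 distance of 1.78 Å at the product end of the path.

B: How far has each bond come?

A: The bond orders are of Wiberg's kind, in the IAO basis and the charges are IAO charges, at B3LYP-D3(BJ)/def2-SVP. C4-S9 has made 53% of its change in bond order at the transition state, and C4-O3 has made 54% of its change in bond order. Around C1, the calculation finds an O3-C1 bond order of 1.49 and a C1-S9 bond order of 1.38.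

B: Where on the path does that place the saddle point?

A: The saddle point is central. Its computed measure of balance is a synchronicity of 0.99 at the transition state.

B: What happens to the charge on the two atoms that exchange C4?

A: O3 carries -0.28 e on O3 at the reactant end of the path, then -0.34 e on O3 at the transition state. S9 carries -0.14 e on S9 at the reactant end of the path, then -0.03 e on S9 at the transition state.

B: How high is the climb, and where does the step end?

A: Here the level is ωB97M-V/def2-TZVP//B3LYP-D3(BJ)/def2-SVP in the gas phase, energies are told in electronic energy and a barrier is measured from the reactant at its lowest located minimum, save where something else is named. The calculation gives a 43.2 kcal/mol barrier at ωB97M-V/def2-TZVP//B3LYP-D3(BJ)/def2-SVP in the gas phase, in electronic energy, above the reactant at its lowest located minimum. The step ends with a -12.1 kcal/mol reaction energy at ωB97M-V/def2-TZVP//B3LYP-D3(BJ)/def2-SVP in the gas phase, in electronic energy, between the reactant and the product, each at its lowest located minimum.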